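`CC(=O)[N-:8][N+:7](C)=[CH2:3].CC(C)[C:4]#[CH:2]>>CC(=O)[N:8]1[N:7](C)[CH2:3][C:4](C(C)C)=[CH:2]1`

`CC(=O)[N-:8][N+:7](C)=[CH2:3].Fc1ccc([C:4]#[CH:2])cc1>>CC(=O)[N:8]1[N:7](C)[CH2:3][C:4](c2ccc(F)cc2)=[CH:2]1`

The two reactions shown share their class: either one, taken from left to right as drawn, is a 1,3-dipolar cycloaddition of an azomethine imine to an alkyne.

Same in both: the left-hand molecule, where N8 carries an acetyl group and the formal negative charge, and N7 carries a methyl group, the formal positive charge and a double bond to the methylene carbon C3. Each reaction pairs this molecule with a terminal alkyne. Note the alkyne labels: C2 is the carbon bearing hydrogen, C4 the inner carbon.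

The right-hand side of each reaction is one neutral molecule with a five-membered ring. Its ring atoms, in order, are N8, N7, C3, C4 and C2. Two new bonds close that ring: C3-C4 forms, and N8-C2 forms. C3-N7 drops to a single bond. C4-C2, drawn triple on the left, is drawn double on the right. No bond between the labelled atoms is gone, but the two formal charges on N7 and N8 are.

The one changed group: the isopropyl member has an isopropyl group on C4, and the 4-fluorophenyl member has a 4-fluorophenyl group there. On both sides of each reaction, this group sits directly on C4, an atom whose bonds change. On the right, C4 is the ring carbon between C3 and C2. The fluorine of the 4-fluorophenyl group is further off, on the ring position opposite the attachment to C4.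

Only the level changes; the reaction energies stay electronic and in the gas phase; for both members the reaction energy is taken between the separate, relaxed molecules of the two sides, right-hand side less left-hand side; a difference of 1.0 kcal/mol or less is too close to call; above that, the lower reaction energy is the more negative or less positive one; reactants and products keep the structures optimised at B3LYP-D3(BJ)/def2-SVP, at whichever level their energy is computed.

The isopropyl member's reaction energy at B3LYP/def2-SVP amounts to -55.9 kcal/mol, the 4-fluorophenyl member's to -57.7 kcal/mol, so that the 4-fluorophenyl member lies 1.8 kcal/mol lower.

Taken at B3LYP-D3(BJ)/def2-SVP, the reaction energy is -64.0 kcal/mol in the isopropyl member's case and -65.8 kcal/mol in the 4-fluorophenyl member's: a difference of 1.8 kcal/mol, and the 4-fluorophenyl member lies lower.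

The 4-fluorophenyl member's reaction energy less the isopropyl member's equals the energy of an exchange on paper, in which the 4-fluorophenyl member's reaction runs forwards and the isopropyl member's backwards.

From B3LYP/def2-SVP to B3LYP-D3(BJ)/def2-SVP, -8.1 kcal/mol is the shift of the isopropyl member's reaction energy and -8.1 kcal/mol that of the 4-fluorophenyl member's: the difference stays at -1.8 kcal/mol, the same to the tenth.

For 263 counted pairs from 257 reactions of the class, this change of level shifts a reaction energy by 7.6 kcal/mol and the difference within a pair by 0.6 kcal/mol, median sizes; in eight pairs out of ten the difference changes by at most 0.9 kcal/mol; of 214 pairs with a lower member at B3LYP/def2-SVP, that member is still the lower at B3LYP-D3(BJ)/def2-SVP in 193, the other one in none, and the call is too close in 21; the pairs counted for the class include this pair.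

For one more pair from the class, the difference at B3LYP-D3(BJ)/def2-SVP can be put equal to the one at B3LYP/def2-SVP, a rule that is off by 0.9 kcal/mol or less eight times out of ten; in 193 of the 214 ranked pairs the lower member stays the same; single reaction energies are shifted at least twice as much, 7.6 kcal/mol against 0.6 kcal/mol in the median; agreement between the two settings is counted; the accuracy of either level is a separate matter.

In this pair the difference is the same to the tenth at both settings, within the rule's 0.9 kcal/mol; at B3LYP/def2-SVP as at B3LYP-D3(BJ)/def2-SVP, the lower reaction energy belongs to the 4-fluorophenyl member.

How often such an estimate holds was counted on some computed cases of the class; for further cases it may hold less often.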